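How high is the barrier for this ring to lose carbon dioxide, and which of the many numbers is the barrier?

Start with the drawing: `C[C@@H:8]1[CH:4]=[C:5](Br)[CH2:3][C:9](=O)[O:6]1>>C/[CH:8]=[CH:4]\[C:5](Br)=[CH2:3].O=[C:9]=[O:6]`. The ring has six atoms. A methyl group sits on C8, which also carries the ring oxygen O6. A bromine sits on C5, and C9 bears the carbonyl oxygen beside O6. C3-C9 breaks and C8-O6 breaks. C3-C5 rises to a double bond, C4-C8 rises to a double bond and O6-C9 rises to a double bond. C5-C4 drops to a single bond.

As drawn, from left to right, this step is a retro-hetero-Diels-Alder loss of carbon dioxide from a 3,6-dihydro-2-pyranone to a diene.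

Before any calculation, here is what a forecaster made of these structures. The forecaster expected the second strong carbon-oxygen double bond at C9 to lower the barrier. The methyl group on C8 should help slightly, and the bromine on C5 should matter little. The forecaster assumed that such rings would lose carbon dioxide only at elevated temperature. For the overall balance, the forecaster reasoned that two sigma bonds would be traded for one new pi bond and the second pi bond of carbon dioxide. It expected the cis methyl end to leave the diene without special stabilization. The forecaster expected an uphill electronic reaction energy.

Now for the height itself. Energies are given in electronic energy at ωB97M-V/def2-TZVP//B3LYP-D3(BJ)/def2-SVP in the gas phase, unless something else is named, and a barrier is counted from the reactant at its lowest located minimum. The climb to the saddle point comes out as a barrier of 49.1 kcal/mol in electronic energy above the reactant at its lowest located minimum at ωB97M-V/def2-TZVP//B3LYP-D3(BJ)/def2-SVP in the gas phase. On the height of that climb, the blind forecast of 38.0 kcal/mol for the barrier in electronic energy above the reactant at its lowest located minimum at ωB97M-V/def2-TZVP//B3LYP-D3(BJ)/def2-SVP in the gas phase came out 11.1 kcal/mol too low.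

That is one saddle point, and it can be quoted in several kinds of energy. Next along the line comes a barrier of 46.6 kcal/mol in electronic energy with zero-point energy above the reactant at its lowest located minimum at ωB97M-V/def2-TZVP//B3LYP-D3(BJ)/def2-SVP in the gas phase. The enthalpy of activation is the heat content of the saddle point minus that of the reactant. For this step the calculation has a barrier of 46.7 kcal/mol in enthalpy above the reactant at its lowest located minimum at ωB97M-V/def2-TZVP//B3LYP-D3(BJ)/def2-SVP in the gas phase. Then there is a barrier of 47.0 kcal/mol in free energy (harmonic, 1 atm) above the reactant at its lowest located minimum at ωB97M-V/def2-TZVP//B3LYP-D3(BJ)/def2-SVP in the gas phase. Another treatment of the soft vibrations leads to a barrier of 46.6 kcal/mol in free energy (low modes after Grimme, 1 atm) above the reactant at its lowest located minimum at ωB97M-V/def2-TZVP//B3LYP-D3(BJ)/def2-SVP in the gas phase. The standard state comes next, with a barrier of 47.0 kcal/mol in free energy (harmonic, 1 M) above the reactant at its lowest located minimum at ωB97M-V/def2-TZVP//B3LYP-D3(BJ)/def2-SVP in the gas phase and a barrier of 46.6 kcal/mol in free energy (low modes after Grimme, 1 M) above the reactant at its lowest located minimum at ωB97M-V/def2-TZVP//B3LYP-D3(BJ)/def2-SVP in the gas phase.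

Now keep the geometries and change the method. With the saddle point and the minima on both sides kept as optimised at B3LYP-D3(BJ)/def2-SVP, the barrier in electronic energy above the reactant at its lowest located minimum in the gas phase comes to 42.5 kcal/mol at B3LYP-D3(BJ)/def2-SVP, 52.4 kcal/mol at M06-2X/6-31G(d), 47.8 kcal/mol at ωB97X-D/def2-TZVP and 49.1 kcal/mol at ωB97M-V/def2-TZVP. Two of these can also be read as shifts against the method that made the geometries. Going from B3LYP-D3(BJ)/def2-SVP to M06-2X/6-31G(d)//B3LYP-D3(BJ)/def2-SVP, in electronic energy in the gas phase, raises the barrier, counted from the reactant at its lowest located minimum, by 9.9 kcal/mol. Likewise, going from B3LYP-D3(BJ)/def2-SVP to ωB97X-D/def2-TZVP//B3LYP-D3(BJ)/def2-SVP, in electronic energy in the gas phase, raises the barrier, counted from the reactant at its lowest located minimum, by 5.4 kcal/mol.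

Finally, where does the step lead? Along the path itself, the calculation arrives at a reaction energy in electronic energy between the minima at the two ends of the path at ωB97M-V/def2-TZVP//B3LYP-D3(BJ)/def2-SVP in the gas phase that comes to 2.0 kcal/mol. Beside it stands a reaction energy in electronic energy between the minima at the two ends of the path at B3LYP-D3(BJ)/def2-SVP in the gas phase that comes to 1.0 kcal/mol. Now let the diene and the carbon dioxide part from each other. The last figure is a reaction energy in electronic energy between the separate, relaxed molecules of the two sides at ωB97M-V/def2-TZVP//B3LYP-D3(BJ)/def2-SVP in the gas phase that comes to 5.1 kcal/mol. The blind forecast of 5.0 kcal/mol for the reaction energy in electronic energy between the separate, relaxed molecules of the two sides at ωB97M-V/def2-TZVP//B3LYP-D3(BJ)/def2-SVP in the gas phase came out 0.1 kcal/mol too low, which counts as a hit.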